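As drawn, the diene `Br[C:9]([CH:1]=[CH2:8])=[CH2:3]` carries a bromine on the inner carbon C9, while its two ends, C8 and C3, are plain methylene groups. The alkene `O=[N+]([O-])[CH:5]=[CH2:4]` bears a nitro group on C5 and nothing but hydrogen on C4. In the product `O=[N+]([O-])[C@H:5]1[CH2:8][CH:1]=[C:9](Br)[CH2:3][CH2:4]1` a six-membered ring has closed. C8-C5 forms and C3-C4 forms. C1-C9 rises to a double bond, whereas C8-C1 drops to a single bond, C9-C3 drops to a single bond and C5-C4 drops to a single bond. The reacting atoms make a ring of six atoms at the saddle point, whose shape is exo.

The forecaster reasoned that the nitro group makes the alkene the electron-poor partner and that the brominated diene takes the electron-rich role. It reasoned that this pairing of polarities should bring the barrier below that of an unactivated pair. For the reaction energy, the forecaster argued that two pi bonds are exchanged for two sigma bonds in a ring without a penalty of its own. It expected the nitro group's lost conjugation with the alkene to take a small amount away from the energy released.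

A convention is needed at this point: energies are given in electronic energy at ωB97M-V/def2-TZVP//B3LYP-D3(BJ)/def2-SVP in the gas phase, unless something else is named, and a barrier is counted from the separated molecules. For this saddle point the calculation finds a barrier of 15.2 kcal/mol in electronic energy above the separated molecules at ωB97M-V/def2-TZVP//B3LYP-D3(BJ)/def2-SVP in the gas phase. On the height of the climb, the blind forecast of 16.0 kcal/mol for the barrier in electronic energy above the separated molecules at ωB97M-V/def2-TZVP//B3LYP-D3(BJ)/def2-SVP in the gas phase was 0.8 kcal/mol too high, which counts as a hit. The product side is reached with a reaction energy in electronic energy between the separate, relaxed molecules of the two sides at ωB97M-V/def2-TZVP//B3LYP-D3(BJ)/def2-SVP in the gas phase that comes to -51.7 kcal/mol. The blind forecast of -40.0 kcal/mol for the reaction energy in electronic energy between the separate, relaxed molecules of the two sides at ωB97M-V/def2-TZVP//B3LYP-D3(BJ)/def2-SVP in the gas phase was 11.7 kcal/mol too high.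

The same saddle point can be quoted in other kinds of energy. With the vibrational ground level included, going from electronic energy to electronic energy with zero-point energy at B3LYP-D3(BJ)/def2-SVP in the gas phase raises the barrier, counted from the separated molecules, by 1.9 kcal/mol. The enthalpy of activation is the difference in heat content between the saddle point and the starting molecules, thermal terms included. For that quantity the result is a barrier of 16.4 kcal/mol in enthalpy above the separated molecules at ωB97M-V/def2-TZVP//B3LYP-D3(BJ)/def2-SVP in the gas phase. Next in the series, going from electronic energy to free energy (harmonic, 1 atm) at B3LYP-D3(BJ)/def2-SVP in the gas phase raises the barrier, counted from the separated molecules, by 14.9 kcal/mol. A different treatment of the low modes leads to a barrier of 30.7 kcal/mol in free energy (low modes after Grimme, 1 atm) above the separated molecules at ωB97M-V/def2-TZVP//B3LYP-D3(BJ)/def2-SVP in the gas phase. With the other standard state, the harmonic value is a barrier of 28.3 kcal/mol in free energy (harmonic, 1 M) above the separated molecules at ωB97M-V/def2-TZVP//B3LYP-D3(BJ)/def2-SVP in the gas phase.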